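Let us put `[H]/N=[C:4](\[C:9]#[N:3])[O:8]CC` on the board and read what is attached where. C4 is the imine carbon: it carries the imine nitrogen with its hydrogen, the ethoxy oxygen O8, and the cyano carbon C9. C9 in turn is triply bonded to N3, the end of the cyano group. So the four atoms that matter sit in a chain, O8 on C4, C4 on C9, C9 on N3, and the ethyl group hangs on O8 as a spectator.

Now the product, `CC[O:8][c:9]1[n:3][c:4]1=N`. Here O8 with its ethyl group is attached to C9. N3 is now bonded to C4 as well as to C9, so the product as drawn holds a ring of three atoms, C9, N3 and C4, and the exocyclic nitrogen stays on C4. Reading the two drawings against each other, O8-C9 forms, C4-N3 forms, and O8-C4 breaks. At the saddle point the reacting atoms form a ring of four atoms, O8, C4, C9 and N3.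

We found the saddle point and the minima on both sides of it at B3LYP-D3(BJ)/def2-SVP, and every other level we look at is a single point on those structures. Before any energy goes on the board, the convention: what follows is electronic energy at B3LYP-D3(BJ)/def2-SVP in the gas phase wherever nothing else is named, with each barrier counted from the minimum at the reactant end of the path.

What do we want to know? How high is the barrier for this ethoxy shift with ring closure, and how does the number differ when we change the level? What does the dispersion term contribute?

We take the dispersion term to begin with: at B3LYP-D3(BJ)/def2-SVP, in electronic energy, the D3(BJ) dispersion term moves the barrier, counted from the minimum at the reactant end of the path, by 0.7 kcal/mol, which counts as about the same. Next the change of both functional and basis set: in electronic energy in the gas phase, the change from B3LYP-D3(BJ)/def2-SVP to M06-2X/def2-TZVP//B3LYP-D3(BJ)/def2-SVP raises the barrier, counted from the minimum at the reactant end of the path, by 5.8 kcal/mol. For the remaining level, in electronic energy in the gas phase, the change from B3LYP-D3(BJ)/def2-SVP to ωB97M-V/def2-TZVP//B3LYP-D3(BJ)/def2-SVP raises the barrier, counted from the minimum at the reactant end of the path, by 3.5 kcal/mol.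

Now the barriers themselves, in the same order of levels: with the saddle point and the minima on both sides kept as optimised at B3LYP-D3(BJ)/def2-SVP, the barrier in electronic energy above the minimum at the reactant end of the path in the gas phase comes to 77.7 kcal/mol at B3LYP-D3(BJ)/def2-SVP, 77.1 kcal/mol at B3LYP/def2-SVP, 83.5 kcal/mol at M06-2X/def2-TZVP and 81.2 kcal/mol at ωB97M-V/def2-TZVP.

That leaves the reaction energies. At the geometry's own level we have a reaction energy of 32.0 kcal/mol in electronic energy between the minima at the two ends of the path at B3LYP-D3(BJ)/def2-SVP in the gas phase. Leaving the dispersion term out, we get a reaction energy of 31.3 kcal/mol in electronic energy between the minima at the two ends of the path at B3LYP/def2-SVP//B3LYP-D3(BJ)/def2-SVP in the gas phase. The next level yields a reaction energy of 29.9 kcal/mol in electronic energy between the minima at the two ends of the path at M06-2X/def2-TZVP//B3LYP-D3(BJ)/def2-SVP in the gas phase. The last entry on the board is a reaction energy of 32.2 kcal/mol in electronic energy between the minima at the two ends of the path at ωB97M-V/def2-TZVP//B3LYP-D3(BJ)/def2-SVP in the gas phase.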